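Notes to self, one step. At the reactant end of the path stand two separate molecules, and the whole change as drawn is `CC[N+:3](=[CH2:8])[O-:4].Clc1cccc([C:5]#[CH:7])c1>>CC[N:3]1[CH2:8][C:5](c2cccc(Cl)c2)=[CH:7][O:4]1`. The step drawn here, read from left to right, is a 1,3-dipolar cycloaddition of a nitrone to an alkyne.

Take the nitrone `[CH2:8]=[N+:3]([O-:4])CC`. N3 carries the ethyl group and the formal positive charge; it has a double bond to the methylene carbon C8 and a single bond to O4, and O4 carries the formal negative charge. So C8, N3 and O4 make a chain of three atoms with two open ends. Now the alkyne `[CH:7]#[C:5]c1cccc(Cl)c1`. C5 carries the chlorophenyl ring, C7 carries a hydrogen, and a triple bond links the two.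

On the right stands `CC[N:3]1[CH2:8][C:5](c2cccc(Cl)c2)=[CH:7][O:4]1`. The product has a five-membered ring. Going round it: N3, C8, C5, C7, O4. Two bonds form for this, C8-C5 and O4-C7. C8-N3 drops to a single bond. C5-C7 is drawn double in the product, where it was triple. N3 and O4 remain bonded to each other, and neither bears a formal charge in the product. Two pairs of atoms to keep an eye on, then: C8 with C5, and O4 with C7.

Conventions for these notes: unless something else is named, an energy here is an electronic energy at B3LYP-D3(BJ)/def2-SVP in the gas phase, and a barrier is counted from the complex of the two partners. Also, by bond order is meant the Wiberg bond order in the IAO basis.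

Look at the pairs C8 with C5 and O4 with C7: once 2% of the stretch of the path in which the bonds change lies behind, the electronic energy at B3LYP-D3(BJ)/def2-SVP in the gas phase has come to 7.9 kcal/mol above the complex of the two partners; C8-C5 measures 2.72 Å (bond order 0.05), O4-C7 measures 2.39 Å (0.09).

Next, the saddle point between C8, C5, O4 and C7. Where on the path does the transition state lie? 41% of the stretch of the path in which the bonds change lies before the transition state. How high is the barrier? The climb comes out as a barrier of 16.7 kcal/mol above the complex of the two partners, in electronic energy at B3LYP-D3(BJ)/def2-SVP in the gas phase. Beside it stands a barrier of 19.4 kcal/mol above the complex of the two partners, in electronic energy at ωB97M-V/def2-TZVP//B3LYP-D3(BJ)/def2-SVP in the gas phase. How far have the forming bonds moved in bond order at that point? At the transition state the two forming bonds stand, on average, at 32% of their change in bond order; under 40% counts as early and over 60% as late, so it is early; the per cent of the stretch measures something else, the place on the way. Which has come further there, O4-C7 or C8-C5? At the transition state, O4-C7 and C8-C5 are about equally far along.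

And along the whole path: do O4-C7 and C8-C5 change together, or one after the other? Along the path O4-C7 and C8-C5 change together. At what place in the stretch is each of the two half changed? C8-C5 is half changed at 54% of the stretch of the path in which the bonds change, and O4-C7 is half changed at 53% of that stretch. The path has a single stage.

Now C8 and C5 once more, and O4 and C7: once 99% of the stretch of the path in which the bonds change lies behind, the electronic energy at B3LYP-D3(BJ)/def2-SVP in the gas phase has come to 29.7 kcal/mol below the complex of the two partners; C8-C5 measures 1.55 Å (bond order 0.95), O4-C7 measures 1.39 Å (1.04).

The point at 99% of that stretch is not the path's end: its energy stands 12.9 kcal/mol above the minimum at the product end of the path. The calculation gives a -42.6 kcal/mol reaction energy between the minima at the two ends of the path, in electronic energy at B3LYP-D3(BJ)/def2-SVP in the gas phase.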